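We stand at the reactant end of the path, with every bond still as drawn, and we write the step on the board: `C[N+:3](=[CH2:5])[CH-:9]/[C:8](C)=[C:4](/F)[CH3:2]>>C[N:3]([CH3:5])/[CH:9]=[C:8](/C)[C:4](F)=[CH2:2]`. As drawn, from left to right, this step is a [1,6] shift of hydrogen from a methyl group, cis to the dipole on the far carbon of the vinyl group, to the methylene end of a vinyl azomethine ylide, giving an N-methyl-1-aminodiene.

Let us read the left side atom by atom. N3 carries the formal positive charge and has a methyl group, a double bond to C5 and a single bond to C9. C9 carries the formal negative charge and is joined to C8. C8 bears a methyl group and has a double bond to C4. C4 bears the fluorine and is joined to C2. C5 holds two hydrogens; C2 holds three, H2 among them. The chain from C2 to C5 runs through C4, C8, C9 and N3.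

Now the right side. N3 and C9 are neutral there. H2 has moved to C5, so C5 holds three hydrogens and is a methyl group on N3. C2 holds two hydrogens and is a methylene end.

At the hydrogen, H2-C5 forms and H2-C2 breaks. The skeleton changes as well, as drawn. N3-C5 drops to a single bond and C4-C8 drops to a single bond. C8-C9 rises to a double bond and C2-C4 rises to a double bond.

We fix our terms for the walk along the path: the level is B3LYP-D3(BJ)/def2-SVP in the gas phase, the energies are given in electronic energy and a barrier is counted from the minimum at the reactant end of the path, unless something else is named. And one term for the bonds: by bond order is meant the Wiberg bond order in the IAO basis.

Where on the path does the transition state lie? The transition state is reached at 44% of the stretch of the path in which the bonds change. We look there at H2 and its two carbons, C5 and C2: 44% of the way along the stretch of the path in which the bonds change, the electronic energy at B3LYP-D3(BJ)/def2-SVP in the gas phase lies 3.9 kcal/mol above the minimum at the reactant end of the path; H2-C5 measures 1.52 Å (bond order 0.35), H2-C2 measures 1.28 Å (0.58).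

How high is that climb? The calculation gives a 3.9 kcal/mol barrier at B3LYP-D3(BJ)/def2-SVP in the gas phase, in electronic energy, above the minimum at the reactant end of the path. Right beside it stands a 7.1 kcal/mol barrier at ωB97M-V/def2-TZVP//B3LYP-D3(BJ)/def2-SVP in the gas phase, in electronic energy, above the minimum at the reactant end of the path.

And how far have the bonds at H2 travelled at the transition state? At the transition state the two forming and breaking bonds stand, on average, at 35% of their change in bond order; under 40% counts as early and over 60% as late, so it is early; the per cent of the stretch measures something else, the place on the way. The path has a single stage.

We walk on and turn again to H2, C5 and C2: 96% of the way along the stretch of the path in which the bonds change, the electronic energy at B3LYP-D3(BJ)/def2-SVP in the gas phase lies 15.8 kcal/mol below the minimum at the reactant end of the path; H2-C5 measures 1.11 Å (bond order 0.88), H2-C2 measures 1.95 Å (0.06). From the point at 96% of that stretch the energy has 6.5 kcal/mol yet to fall to the minimum at the product end of the path. In the calculation the step has a reaction energy of -22.3 kcal/mol at B3LYP-D3(BJ)/def2-SVP in the gas phase, in electronic energy, between the minima at the two ends of the path.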